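`O=[C:4]=[CH:1]F.c1csc([CH:2]=[O:9])c1>>O=[C:4]1[C@H:1](F)[C@@H:2](c2cccs2)[O:9]1`

`O=[C:4]=[CH:1]Cl.c1csc([CH:2]=[O:9])c1>>O=[C:4]1[C@@H:1](Cl)[C@H:2](c2cccs2)[O:9]1`

Each of the two reactions drawn here, read from left to right, is a [2+2] cycloaddition of a ketene with a carbonyl compound to a beta-lactone.

The single change between the two drawings: the fluoro member has fluorine on C1 of the ketene, and the chloro member has chlorine on that carbon. In both ketenes C1 also bears one hydrogen and is double-bonded to C4, which is double-bonded in turn to its own oxygen. The partner is identical in the two members: thiophene with an aldehyde group on the ring carbon next to sulfur, C2 being the aldehyde carbon and O9 its oxygen. Both reactions make the same bond changes. Two bonds form, C1-C2 and C4-O9. C1-C4 drops to a single bond, and C2-O9 drops to a single bond. The thiophene ring stays as drawn. The halogen stands directly on a reacting atom: C1 gains the new bond to C2 and keeps the halogen. Each product has a four-membered ring of three carbons and one oxygen. In it C4 is the lactone carbonyl carbon, C1 carries the halogen and one hydrogen, C2 carries the thiophene ring and one hydrogen, and O9 links C2 to C4.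

Which barrier is the lower is said only for gaps over 1.0 kcal/mol; both members' barriers are counted from the separated molecules; both kinds of energy are asked on one set of geometries, optimised at B3LYP-D3(BJ)/def2-SVP, with the harmonic frequencies from there; the numbers compared are barriers at B3LYP-D3(BJ)/def2-SVP in the gas phase; the free energies are for 298.15 K, each molecule taken as an ideal gas at 1 atm; two freely moving molecules have become one body at the saddle point, which trades translation and rotation for vibration, and the free energy counts this trade where the electronic energy does not.

In electronic energy one finds a barrier of 3.9 kcal/mol for the fluoro member and of 8.5 kcal/mol for the chloro member: the fluoro member has the lower one, by 4.6 kcal/mol.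

For the fluoro member the barrier in free energy is 17.2 kcal/mol, for the chloro member it is 22.3 kcal/mol; the fluoro member's is the lower by 5.1 kcal/mol.

The change from electronic energy to free energy moves the fluoro member's barrier by +13.3 kcal/mol and the chloro member's by +13.8 kcal/mol; with its sign, as the chloro member's barrier less the fluoro member's, the gap reads +4.6 kcal/mol and then +5.1 kcal/mol: a move of 0.5 kcal/mol.

Over 461 counted pairs, made of 357 reactions of this class, by size, the median move is 14.1 kcal/mol for a barrier and 0.3 kcal/mol for a gap, and eight gaps of ten move by 0.8 kcal/mol or less; among the 338 pairs with a called gap in electronic energy the order is the same in free energy for 325, the other way round for none and too close to call for 13; this pair is one of those counted.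

Should a further pair of this class come up, the gap in free energy is estimated as the gap in electronic energy, plus or minus 0.8 kcal/mol in eight cases of ten; a barrier by itself moves by 14.1 kcal/mol in the median, at least twice as far as a gap (0.3 kcal/mol); none of these numbers says how accurate the harmonic treatment is.

Worked on this pair: a move of 0.5 kcal/mol, within the 0.8 kcal/mol that eight of ten keep; and the order stands: the lower barrier is the fluoro member's in electronic energy and in free energy.

How often such an estimate holds was counted on some computed cases of the class; for further cases it may hold less often.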